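The structures come first: `CC[C:7](CC#N)([CH2:3]C)[Se@@:1](C)=[O:5]>>CC/[C:7](CC#N)=[CH:3]/C.C[Se:1][OH:5]`. C7 carries Se1, an ethyl group, a methylene group bearing the cyano group, and C3. C3 bears a methyl group and the hydrogen H3, and Se1 bears a methyl group and the oxygen O5. Reading across the arrow, H3-O5 forms, H3-C3 breaks, C7-Se1 breaks, Se1-O5 drops to a single bond, and C3-C7 rises to a double bond. Selenium leaves with O5 and H3 in a molecule of its own.

As drawn, from left to right, this step is a selenoxide syn elimination.

All of that is read from a drawing, and a drawing carries no energy. What has to be known? How high does the saddle point between these two sides stand? Does the reaction energy have the same sign at each level? How far does each number differ from one level to the next?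

The saddle point and the minima on both sides were optimised at B3LYP-D3(BJ)/def2-SVP in the gas phase. Each further level below is a single point on those geometries. For the numbers that come next, unless something else is named, an energy here is an electronic energy at B3LYP-D3(BJ)/def2-SVP in the gas phase and a barrier is counted from the reactant at its lowest located minimum. The calculation gives a barrier of 19.8 kcal/mol at B3LYP-D3(BJ)/def2-SVP in the gas phase, in electronic energy, above the reactant at its lowest located minimum. For the balance between the two sides, it arrives at a 2.9 kcal/mol reaction energy at B3LYP-D3(BJ)/def2-SVP in the gas phase, in electronic energy, between the separate, relaxed molecules of the two sides.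

Those are the numbers of one level, and a sceptic asks for another. Take the level that keeps the basis set of the geometry's own level: B3LYP/def2-SVP. Its single point yields a barrier of 18.1 kcal/mol at B3LYP/def2-SVP//B3LYP-D3(BJ)/def2-SVP in the gas phase, in electronic energy, above the reactant at its lowest located minimum. Next to it stands a -8.6 kcal/mol reaction energy at B3LYP/def2-SVP//B3LYP-D3(BJ)/def2-SVP in the gas phase, in electronic energy, between the separate, relaxed molecules of the two sides. With B3LYP-D3(BJ)/def2-SVP as the reference, B3LYP/def2-SVP//B3LYP-D3(BJ)/def2-SVP gives a barrier, counted from the reactant at its lowest located minimum, that is 1.7 kcal/mol lower, in electronic energy in the gas phase.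

What happens with a different basis set? The next level to ask is B3LYP/6-31G(d). Here the calculation has a barrier of 20.1 kcal/mol at B3LYP/6-31G(d)//B3LYP-D3(BJ)/def2-SVP in the gas phase, in electronic energy, above the reactant at its lowest located minimum. The two sides come out at a -5.9 kcal/mol reaction energy at B3LYP/6-31G(d)//B3LYP-D3(BJ)/def2-SVP in the gas phase, in electronic energy, between the separate, relaxed molecules of the two sides. With B3LYP-D3(BJ)/def2-SVP as the reference, B3LYP/6-31G(d)//B3LYP-D3(BJ)/def2-SVP moves the barrier, counted from the reactant at its lowest located minimum, by no more than 0.3 kcal/mol, in electronic energy in the gas phase: the two values count as about the same.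

One level remains, with another functional and another basis set: ωB97X-D/def2-TZVP. What does it make of this saddle point? Its single point brings a barrier of 27.7 kcal/mol at ωB97X-D/def2-TZVP//B3LYP-D3(BJ)/def2-SVP in the gas phase, in electronic energy, above the reactant at its lowest located minimum. For the two sides there is a 2.5 kcal/mol reaction energy at ωB97X-D/def2-TZVP//B3LYP-D3(BJ)/def2-SVP in the gas phase, in electronic energy, between the separate, relaxed molecules of the two sides. With B3LYP-D3(BJ)/def2-SVP as the reference, ωB97X-D/def2-TZVP//B3LYP-D3(BJ)/def2-SVP gives a barrier, counted from the reactant at its lowest located minimum, that is 7.9 kcal/mol higher, in electronic energy in the gas phase.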